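The reacting atoms of this case can be placed from the drawing alone. In the six-membered ring `[cH:1]1[cH:6][n:2][n:10][cH:9][n:11]1`, C9 stands between the two ring nitrogen atoms N10 and N11, whereas C6 stands between N2 and C1. In the alkene `CN(C)C(=O)[C:3](C)=[CH2:5]`, C3 carries a methyl group and the dimethylamide group, and C5 is a bare methylene end. As drawn, the two molecules combine in `[cH:1]1[cH:6][n:2][n:10][cH:9][n:11]1.CN(C)C(=O)[C:3](C)=[CH2:5]>>CN(C)C(=O)[C@@:3]1(C)[C@H:9]2[N:10]=[N:2][C@H:6]([CH:1]=[N:11]2)[CH2:5]1`. As drawn, from left to right, this step is a Diels-Alder reaction of an azine with an alkene. Two bonds form, C6-C5 and C9-C3. C6 and C9 become bridgeheads, joined through N2 and N10, through C1 and N11, and through C5 and C3. In the drawing, N2-N10 rises to a double bond, C1-N11 rises to a double bond, and C5-C3 drops to a single bond.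

From the structures one would expect C6-C5 and C9-C3 to form in the same transition state, on a path of a single stage. The forecaster mistook the exposed methylene end C5 for the more nucleophilic carbon, though the amide carbonyl makes it the electrophilic end of the alkene. The forecaster took C9, flanked by two nitrogen atoms, for the most electrophilic ring carbon, probably wrongly, as nucleophiles usually add to this ring at C1. The forecaster expected the substituents on C3 to hold back C9-C3, so that C6-C5 would change first. The forecaster judged the barrier from an electron-poor ring meeting a moderately activated alkene. The methyl group on C3 should also add to the cost at the forming quaternary centre. The forecaster reasoned that the step would be mildly exothermic at best, so the transition state should lie near the middle of the path.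

Barriers are counted from the complex of the two partners; unless something else is named they are given in electronic energy, in the gas phase, at B3LYP-D3(BJ)/def2-SVP. By bond order is meant the Wiberg bond order in the IAO basis. Along the calculated path the pairs to watch are C6-C5 and C9-C3: at 3% of the stretch of the path in which the bonds change the electronic energy at B3LYP-D3(BJ)/def2-SVP in the gas phase is 13.4 kcal/mol above the complex of the two partners, with C6-C5 at 2.55 Å (bond order 0.06), C9-C3 at 2.68 Å (0.04).

Where does the transition state lie? The transition state comes at 53% of the stretch of the path in which the bonds change. The blind forecast that the transition state would be central holds: judged by how far the bond changes have come at the transition state, 44% on average (under 40% early, over 60% late), the transition state is central; the per cent of the stretch says where it lies on the way, which is another measure. Its shape is s-trans, with the oxygen of the carbonyl group on C3 on the side of its bond to C3 away from C5-C3.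

How high is the transition state? The calculation reaches a barrier in electronic energy above the complex of the two partners at ωB97M-V/def2-TZVP//B3LYP-D3(BJ)/def2-SVP in the gas phase that comes to 29.7 kcal/mol. The profile along the path carries a barrier in electronic energy above the complex of the two partners at B3LYP-D3(BJ)/def2-SVP in the gas phase that comes to 28.5 kcal/mol. The blind forecast of 24.0 kcal/mol for the barrier in electronic energy above the complex of the two partners at B3LYP-D3(BJ)/def2-SVP in the gas phase came out 4.5 kcal/mol too low.

As for the sequence of the two new bonds, the blind forecast that C6-C5 would change before C9-C3 along the path has the numbers leaning in its favour: they put C6-C5 ahead, though not by enough on every measure for a firm call. The forecast that the path would run in one stage holds: the path runs in one stage.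

Then, for C6-C5 and C9-C3 once more, at 98% of the stretch of the path in which the bonds change the electronic energy at B3LYP-D3(BJ)/def2-SVP in the gas phase is 6.5 kcal/mol above the complex of the two partners, with C6-C5 at 1.59 Å (bond order 0.92), C9-C3 at 1.73 Å (0.83). The point at 98% of that stretch is not the path's end: its energy stands 7.7 kcal/mol above the minimum at the product end of the path. The calculation gives a reaction energy in electronic energy between the minima at the two ends of the path at B3LYP-D3(BJ)/def2-SVP in the gas phase that comes to -1.2 kcal/mol. For steps of this kind the more reliable ωB97M-V/def2-TZVP puts the reaction energy about 6 kcal/mol lower than B3LYP-D3(BJ)/def2-SVP does, which would make it about -7 kcal/mol for this step.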